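`C/[CH:7]=[CH:5]/[CH:1]=[CH:6]\[C:9](c1cccnc1)=[C:3]=O`

A methyl group sits on C7, and a pyridyl group sits on C9, next to the ketene carbon C3, in the reaction `C/[CH:7]=[CH:5]/[CH:1]=[CH:6]\[C:9](c1cccnc1)=[C:3]=O>>C[C@@H:7]1[CH:5]=[CH:1][CH:6]=[C:9](c2cccnc2)[C:3]1=O`. The step drawn here, read from left to right, is a six-electron ring closure of a dienylketene to a cyclohexa-2,4-dienone.

What is the molecule on the left? It is an open chain that runs through C7, C5, C1, C6 and C9 to C3, and C3 carries the oxygen of the ketene unit.

What is the molecule on the right? It is a cyclic ketone: the same six carbons form a six-membered ring, with C3 as its carbonyl carbon.

Which bonds are new on the product side, and which are gone? C3-C7 forms and closes the ring, joining the two termini of the chain. No bond between two atoms is gone. C7-C5 drops to a single bond and C5-C1 rises to a double bond. C6-C1 drops to a single bond and C9-C6 rises to a double bond. C3-C9 drops to a single bond.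

What stands at the atoms of the new bond? C7 is a doubly bonded carbon in the reactant, and on the product side it is a stereocentre, drawn in one configuration, with a hydrogen beside its methyl group. C3 is flanked on the product side by C7 and C9, and each of these two ring carbons bears a substituent.

A single level serves throughout, B3LYP-D3(BJ)/def2-SVP in the gas phase, for geometries and harmonic frequencies too; for both reaction energies the reactant side's energy is taken off the product side's: a difference between the reactant and the product, each at its lowest located minimum; in this class one molecule becomes another; each species counts as an ideal gas at 1 atm, 298.15 K. For this step the calculation gives a reaction energy of -26.5 kcal/mol in electronic energy and of -22.4 kcal/mol in free energy: its correction is +4.1 kcal/mol. This correction is made of +1.1 kcal/mol in zero-point energy and thermal enthalpy and +3.0 kcal/mol in the entropy term.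

Class aside, over 14,077 computed steps in which one molecule becomes another, none larger than 26 non-hydrogen atoms, the corrections have their median at 0.0 kcal/mol; -1.7 kcal/mol to +2.8 kcal/mol holds four in five; for any such step of a class not counted here the electronic reaction energy stands as the estimate; margin 2.8 kcal/mol. The 127 steps counted for this class have their median correction at +3.4 kcal/mol, and four in five of the corrections lie between +2.6 kcal/mol and +4.3 kcal/mol; the step told here stands inside that range. With the class known, add 3.4 kcal/mol to a further step's electronic reaction energy to get the one in free energy, with a margin of 0.9 kcal/mol, that range's farthest reach from its median; what the margin covers is the correction's spread, not the error of a reaction energy.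

Here the rule by the count of molecules leaves -26.5 kcal/mol as it stands, and the calculation gives -22.4 kcal/mol: a gap of 4.1 kcal/mol, outside that rule's margin of 2.8 kcal/mol. By the class's median, -26.5 kcal/mol plus 3.4 kcal/mol, the estimate for this step is -23.1 kcal/mol: a gap of 0.7 kcal/mol to the computed -22.4 kcal/mol, inside the class's margin of 0.9 kcal/mol; the nearer estimate is the class's.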